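On the left of `[H]/N=[C:4](/[CH:6]=[C:3](/C)O)[NH2:7]>>C[C@@:3](O)([CH:6]=[C:4]=N)[NH2:7]`, C3 carries a methyl group and a hydroxyl group, C4 carries the amino group with its nitrogen N7 and an imine nitrogen bearing one hydrogen, and C6, with one hydrogen of its own, stands between them. The steps of its class are taken from two public data sets and computed anew: those in which the same pattern of bonds between the same elements forms, breaks and changes in order. The reactant is an open chain with no formal charge. C3 and C6 are joined by a double bond, and with the hydroxyl group on C3, that end of the molecule is an enol. C4 and C6 are joined by a single bond. C4 has two nitrogens on it, N7 by a single bond and the imine nitrogen by a double bond, and that end of the molecule is an amidine. The methyl group and the hydroxyl group stay on C3 in this step, and the imine nitrogen stays on C4 with its hydrogen. The reacting atoms are C3, C4, C6 and N7. The amino group goes from one carbon to the other, across C6: the C4-N7 bond breaks and the new C3-N7 bond forms. C3-C6 drops to a single bond, and C4-C6 rises to a double bond. At the saddle point these reacting atoms form a ring of four atoms. No hydrogen changes its partner in this step. In the product, C3 is a saturated carbon bearing the methyl group, the hydroxyl group, the amino group and C6, a stereocentre drawn as one hand, and C4 has double bonds to both C6 and the imine nitrogen, which makes it a ketenimine. The geometries come from B3LYP-D3(BJ)/def2-SVP; the barriers, electronic energies in the gas phase, count from the minimum at the reactant end of the path. From B3LYP/def2-SVP to B3LYP-D3(BJ)/def2-SVP this step's barrier goes from 62.1 kcal/mol to 61.6 kcal/mol: by -0.5 kcal/mol. That move has a median of -0.4 kcal/mol in its class (181 steps computed alike) and runs from -1.1 kcal/mol to +0.1 kcal/mol in eight of ten: this step lies inside that span. The class's median move, -0.4 kcal/mol, is small: what counts on a next step of this class computed alike is the allowance: the barrier at B3LYP/def2-SVP with the median added came within 0.7 kcal/mol of the barrier at B3LYP-D3(BJ)/def2-SVP in eight of ten or more of these steps. For this step too the sum came within the allowance: 61.7 kcal/mol, 0.1 kcal/mol from its barrier at B3LYP-D3(BJ)/def2-SVP; taken as it is, the barrier at B3LYP/def2-SVP misses that at B3LYP-D3(BJ)/def2-SVP by 0.5 kcal/mol; this step is one of the 181 steps counted.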